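`C/[N+:3]([CH2-:1])=[CH:5]/C#N.N#CC[CH:2]=[CH2:4]>>C[N:3]1[CH2:1][CH2:4][C@H:2](CC#N)[C@@H:5]1C#N`

`C/[N+:3]([CH2-:1])=[CH:5]/C#N.C[CH:2]=[CH2:4]>>C[N:3]1[CH2:1][CH2:4][C@H:2](C)[C@@H:5]1C#N`

The pair shown is made of two reactions of a single class: from left to right as drawn, a 1,3-dipolar cycloaddition of an azomethine ylide to an alkene each time.

Both reactions have one and the same azomethine ylide on the left-hand side: N3 carries a methyl group and stands between the methylene end C1 and C5, the carbon that bears a cyano group. Its partner in each reaction is a terminal alkene, with C2 double-bonded to C4 and C4 as the unsubstituted methylene end. The right-hand side of each reaction is a single molecule, built on a five-membered ring of N3, C1, C4, C2 and C5. In both members, two bonds are new on the right-hand side: C5-C2 forms and C1-C4 forms. C2-C4 drops to a single bond, the carbon-nitrogen double bond of the ylide is a single bond in the ring, and the formal charges of the ylide are gone. Every labelled pair bonded on the left-hand side is still bonded on the right-hand side. The one changed group stands on C2: a cyanomethyl group in the cyanomethyl member, a methyl group in the methyl member. On both sides it is attached directly to C2, an atom whose bonds change, and the cyano group of the cyanomethyl substituent is separated from C2 by a methylene carbon.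

Reactants and products keep the structures optimised at B3LYP-D3(BJ)/def2-SVP, where their harmonic frequencies are computed as well; for both members the reaction energy is taken between the separate, relaxed molecules of the two sides, right-hand side less left-hand side; which member has the lower, that is the more negative, reaction energy is said only for differences above 1.0 kcal/mol; only the kind of energy changes; level and medium stay B3LYP-D3(BJ)/def2-SVP and the gas phase; in the free energies the temperature is 298.15 K and each molecule is an ideal gas at 1 atm; both reactions join two molecules into one; the entropy lost with the free motion of two molecules enters only the free energy, with a plus sign. In electronic energy, -58.5 kcal/mol is computed as the reaction energy of the cyanomethyl member, -56.7 kcal/mol as that of the methyl member: the cyanomethyl member is lower in reaction energy by 1.8 kcal/mol. For the reaction energy in free energy the calculation returns -39.4 kcal/mol for the cyanomethyl member and -37.7 kcal/mol for the methyl member: a difference of 1.7 kcal/mol, and the cyanomethyl member lies lower. The difference, the methyl member's reaction energy less the cyanomethyl member's, is what a formal exchange would cost or give: the methyl member's reaction forwards together with the cyanomethyl member's backwards. On going from electronic energy to free energy the reaction energy of the cyanomethyl member shifts by +19.1 kcal/mol, the one of the methyl member by +19.0 kcal/mol; that takes the difference from +1.8 kcal/mol to +1.7 kcal/mol: a change of 0.1 kcal/mol. The count for this class covers 381 pairs built from 354 reactions: signs aside, the median is 18.6 kcal/mol for a reaction energy's shift and 0.5 kcal/mol for a difference's change, and 1.0 kcal/mol bounds the change in eight pairs out of ten; a lower member can be named in electronic energy in 298 pairs: in free energy the same member is lower in 278, the other in none, and the call is too close in 20; this pair was itself counted. Looking ahead to the next pair of this class, take the difference in free energy to be its value in electronic energy: within 1.0 kcal/mol of that value eight times out of ten; in 278 of the 298 ranked pairs the lower member stays the same; the 0.5 kcal/mol of a difference compares with 18.6 kcal/mol for a reaction energy on its own: at least double; the accuracy of the harmonic treatment is not what these counts test. This pair's own difference changes by 0.1 kcal/mol between the two settings, within the rule's 1.0 kcal/mol; the ranking is the same both times: the cyanomethyl member lies lower in electronic energy and in free energy.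

How often such an estimate holds was counted on some computed cases of the class; for further cases it may hold less often.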